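`O=[S:1](c1ccoc1)c1ccoc1.C[C:7](=[O:4])[O:3][OH:5]`

Two bonds have to be made, S1-O5 and H5-O4, and two have to be broken, O5-H5 and O5-O3, in the reaction `O=[S:1](c1ccoc1)c1ccoc1.C[C:7](=[O:4])[O:3][OH:5]>>O=[S:1](c1ccoc1)(c1ccoc1)=[O:5].C[C:7]([OH:4])=[O:3]`. As drawn, from left to right, this step is an oxidation of a sulfoxide to a sulfone by a peracid. The barrier is computed for the neutral sulfoxide and the neutral peracid in the gas phase, so it gives no rate, and this step alone does not show how a sulfoxide compares with its sulfide.

The sulfoxide has three groups on S1 as drawn: an oxygen joined by a double bond and two identical five-membered rings, each of four carbons and one oxygen. Each ring is attached to S1 through a carbon that has no bond to the ring oxygen. The peracid is an open chain. A methyl group stands on C7, which also bears O4 by a double bond and O3 by a single bond; O3 is joined to O5, and O5 carries H5. O5 has two neighbours, O3 and H5, and it loses both: O5-O3 breaks and O5-H5 breaks. The new bond S1-O5 places that oxygen on the sulfur, and the sulfone has two oxygens on S1 beside the two rings. The former H5 is bonded to O4 in the other product through the new bond H5-O4. There C7-O4 drops to a single bond and O3-C7 rises to a double bond, and C7, bearing the methyl group, is the carbon of the acetic acid formed.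

B3LYP-D3(BJ)/def2-SVP for energies, geometries and harmonic frequencies alike, ideal gases at 298.15 K and 1 atm each; in this class two molecules meet at the saddle point, and barriers count from the separated molecules. A Gibbs free energy of activation adds to the electronic barrier the changes in zero-point energy, thermal enthalpy and, times minus the temperature, entropy. This step's barrier goes from 3.5 kcal/mol in electronic energy to 15.5 kcal/mol in free energy: by +12.0 kcal/mol. The entropy term alone comes to +12.1 kcal/mol: at the saddle point two molecules move as one unit, and free motion has turned into vibration. Counted over 53 of the class's steps, the correction has a median of +11.0 kcal/mol; the middle four fifths reach from +10.4 kcal/mol to +11.7 kcal/mol; the step told here lies over that range. A margin of 0.7 kcal/mol around the electronic barrier plus 11.0 kcal/mol took in at least four in five of these steps: keep it for a further step. Here: 3.5 kcal/mol plus 11.0 kcal/mol makes 14.5 kcal/mol, against 15.5 kcal/mol computed: 1.0 kcal/mol apart, outside the margin.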